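Notes on `C[C:3](=[CH2:7])[N-:8][N+:1]#[C:9]C>>C[C:3]1=[N:8][N:1]=[C:9](C)[CH2:7]1`.

One bond has to be made, C9-C7, closing the chain end to end, and no bond has to break outright. The reactant is an open chain whose reacting atoms run C7, C3, N8, N1, C9 in that order. C7 is a bare methylene end, double-bonded to C3. C3 carries a methyl group and is bonded to N8, which has the formal negative charge. N8 is singly bonded to N1, which has the formal positive charge and is triple-bonded to C9, and C9 carries the other methyl group. In the same step C3-C7 drops to a single bond, N8-C3 rises to a double bond, and C9-N1 goes from triple to double. The product holds a new five-membered ring and carries no formal charge. C7 is now a ring methylene bonded to both C3 and C9.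

36 reactions that we have computed ourselves make up a card (the numbers of one class's reactions, counted together) of this reaction's class: each is, as drawn, a 1,5-electrocyclisation of an N-vinyl nitrile imine; without exception they start from an N-vinyl nitrile imine with methyl on the nitrile carbon and a group on the vinyl carbon that bears nitrogen. Measured from the minimum at the reactant end of the path, every barrier here is an electronic energy at ωB97M-V/def2-TZVP//B3LYP-D3(BJ)/def2-SVP in the gas phase. Eight of ten barriers of the card lie between 12.4 kcal/mol and 15.4 kcal/mol; the median is 14.4 kcal/mol. The card checks itself: one member is left out and estimated by the median of the rest, and so each in turn; the mean miss is 0.9 kcal/mol, and 86% of the members are met within two kcal/mol. Without this reaction in the count the card's median, its estimate, is 14.3 kcal/mol. The barrier that the calculation finds for this reaction is 14.6 kcal/mol. Held against the range that eight in ten of the card's barriers fill, this barrier lies inside it. The estimate is 0.3 kcal/mol too low; this miss is smaller than the card's mean error, 0.9 kcal/mol. At the saddle point, for C9-C7 the card's middle eight tenths run from 2.40 Å to 2.48 Å, the card's estimate is 2.41 Å, the calculated length 2.42 Å.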